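`CC(=O)[N-:2][N+:4](C)=[CH2:5].C=CC[CH:9]=[CH2:7]`

An acetyl group sits on N2 of `CC(=O)[N-:2][N+:4](C)=[CH2:5]`, and N2 carries the formal negative charge. The neighbouring N4 carries the formal positive charge, a methyl group and a double bond to the methylene end C5. In `C=CC[CH:9]=[CH2:7]`, the reacting double bond joins the methylene end C7 to C9, and C9 bears the allyl group and one hydrogen. The step with its labelled atoms is `CC(=O)[N-:2][N+:4](C)=[CH2:5].C=CC[CH:9]=[CH2:7]>>C=CC[C@H:9]1[N:2](C(C)=O)[N:4](C)[CH2:5][CH2:7]1`. The step drawn here, read from left to right, is a 1,3-dipolar cycloaddition of an azomethine imine to an alkene. The two molecules join through the outer atoms of the chain N2, N4, C5. C5-C7 forms between the two methylene ends, and N2-C9 forms between the acetyl-bearing nitrogen and the allyl-bearing carbon. C5-N4 drops to a single bond, and C7-C9 drops to a single bond. The product `C=CC[C@H:9]1[N:2](C(C)=O)[N:4](C)[CH2:5][CH2:7]1` contains a new saturated five-membered ring with two adjacent nitrogens and no formal charges. In it, N2 bears the acetyl group, N4 the methyl group, and C9, drawn as a stereocentre, the allyl group and one hydrogen. Counted from the separated molecules: electronic energies, gas phase, geometries from B3LYP-D3(BJ)/def2-SVP throughout. From B3LYP/def2-SVP to B3LYP-D3(BJ)/def2-SVP this step's barrier goes from 15.0 kcal/mol to 5.4 kcal/mol: by -9.6 kcal/mol. Of its class 97 steps are computed alike: for them that move has a median of -9.5 kcal/mol, and eight of ten lie between -10.3 kcal/mol and -8.2 kcal/mol: this step lies inside that span. What carries over to a next step computed alike is the barrier at B3LYP/def2-SVP plus the class's median, with an allowance of 1.3 kcal/mol, as an estimate of the barrier at B3LYP-D3(BJ)/def2-SVP: in the class itself that held for eight of ten or more of the steps. Taken as it is, this step's barrier at B3LYP/def2-SVP misses the one at B3LYP-D3(BJ)/def2-SVP by 9.6 kcal/mol; the class's median added gives a sum of 5.5 kcal/mol, 0.1 kcal/mol away: within the allowance. This step belongs to the 97 steps counted.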